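How high is the barrier on this step? I start with the drawing: `CC[C:6](c1ccc2c(c1)sc(=O)n2CCN1CCCCC1)=[O:2].[RuH:1]<-1<-2<-3<-4<-56(<-[cH]7[c]1([cH]5[c]4(C)[cH]3[c]27C)C)<-[NH2:3]CC[N]6S(c1ccc(C)cc1)(=O)=O>>CC[C@@H:6](c1ccc2c(c1)sc(=O)n2CCN1CCCCC1)[OH:2].[Ru:1]1<-2<-3<-4<-5<-6(<-[cH]7[c]2(C)[cH]6[c]5(C)[cH]3[c]47C)[N](S(c2ccc(C)cc2)(=O)=O)CC[NH:3]1`. The step is the reduction of a carbonyl group by a ruthenium hydride and the amine bound beside it. I read the start first, atom by atom around the metal. Both geometries and energies are those of OrbMol v2, a neural network potential. An arrow in the drawing marks a ligand atom that lends electrons to the metal, and neighbouring carbons with arrows are held side-on as one unit. The ligands of Ru1 at the start include mesitylene and a tosylated ethylenediamine. The diamine holds the metal through N3 and through its sulfonylated nitrogen, and the pair closes a ring with Ru1. H1 sits on Ru1 as a hydride. H3 sits on N3. C6 is the carbonyl carbon, doubly bonded to O2. It carries an ethyl group and a fused aromatic ring system, whose side chain ends in a saturated nitrogen ring. At the start and at the end the two drawn molecules lie together as one complex. Now I follow the hydrogens. As the drawing has it, C6-H1 and O2-H3 form, and Ru1-H1 and N3-H3 break. C6 ends as the carbon of a secondary alcohol, and the drawing gives it a defined configuration.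

Which side of C6 does H1 reach? The aromatic ring on C6 points away from the ring ligand of Ru1, and the opposite arrangement was not computed. How far along is each hydrogen at the top? C6-H1 is 1.21 Å at the top, and at the top Ru1-H1 reads 1.93 Å. The hydride still bridges metal and carbon at the transition state, nearer to carbon, while the proton is on the move. N3-H3 measures 1.17 Å at the top, and at the top O2-H3 stands at 1.33 Å. What about the heavy atoms there? O2-C6 comes to 1.34 Å at the top, and Ru1-N3 is 2.10 Å at the top. Do the hydrogens travel along straight lines? At the top the angle Ru1-H1-C6 comes to 147°, and the angle N3-H3-O2 measures 165° at the top. Do they move in one step? A stop on the way, at an ion pair in which only the hydride has moved, is not ruled out by this method, and it would mean a second saddle point. What can I say about the outset and the finish? Bond lengths at the start and the end are left out, as too few were checked.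

I turn to the energies. OrbMol v2 approximates ωB97M-V/def2-TZVPD, and a small network taught at that level on similar steps corrected the electronic energies. Electronic energies include no zero-point energy, while a hydrogen moves in this step. Barriers count from the starting minimum, in gas-phase electronic energy. I get an 18.3 kcal/mol barrier for this step. The start is one located arrangement of the partners, in one conformer, which need not be the lowest. The end lies 4.3 kcal/mol above the start. From the finish I read a return barrier of 14.0 kcal/mol.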